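Student: How high is the barrier of this step, and what does "the barrier" mean when several numbers can be quoted for it?

Tutor: Start with the drawing: `c1ccc([CH:3]=[N+:1]=[N-:5])cc1.FC(F)C[C:2]#[CH:9]>>FC(F)C[C:2]1=[CH:9][C@H:3](c2ccccc2)[N:1]=[N:5]1`. C3 carries a phenyl ring and one hydrogen, and it is bonded to N1, which is bonded to the end nitrogen N5. In the other partner, C9 is the terminal alkyne carbon with its hydrogen, while C2 carries a methylene that leads on to the difluoromethyl group. Two bonds form, C3-C9 and N5-C2. C3-N1 drops to a single bond and C9-C2 drops to a double bond. The product ring has five atoms.

As drawn, from left to right, this step is a 1,3-dipolar cycloaddition of a diazo compound to an alkyne.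

The forecaster reasoned that the phenyl group would raise the highest occupied orbital of the dipole. It expected the difluoromethyl group to make the alkyne a slightly better acceptor through the methylene. It reasoned that losing the phenyl conjugation at the transition state would cost energy. The forecaster expected a strongly exothermic reaction, since two pi bonds would be traded for two new sigma bonds.

Now we need a convention: here the level is ωB97M-V/def2-TZVP//B3LYP-D3(BJ)/def2-SVP in the gas phase, energies are told in electronic energy and a barrier is measured from the separated molecules, save where something else is named. For the bare saddle point, the calculation arrives at a barrier that comes to 15.6 kcal/mol in electronic energy above the separated molecules at ωB97M-V/def2-TZVP//B3LYP-D3(BJ)/def2-SVP in the gas phase. The blind forecast of 15.0 kcal/mol for the barrier in electronic energy above the separated molecules at ωB97M-V/def2-TZVP//B3LYP-D3(BJ)/def2-SVP in the gas phase came out 0.6 kcal/mol too low, which counts as a hit.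

Now go through the kinds of energy, one at a time. Next in line comes a barrier that comes to 16.7 kcal/mol in electronic energy with zero-point energy above the separated molecules at ωB97M-V/def2-TZVP//B3LYP-D3(BJ)/def2-SVP in the gas phase. Enthalpy brings a barrier that comes to 16.3 kcal/mol in enthalpy above the separated molecules at ωB97M-V/def2-TZVP//B3LYP-D3(BJ)/def2-SVP in the gas phase.

The quantity that enters a rate expression is the climb to the saddle point with thermal and entropy terms counted in.

In free energy, the step shows a barrier that comes to 29.0 kcal/mol in free energy (harmonic, 1 atm) above the separated molecules at ωB97M-V/def2-TZVP//B3LYP-D3(BJ)/def2-SVP in the gas phase. Treating the low modes after Grimme gives a barrier that comes to 30.3 kcal/mol in free energy (low modes after Grimme, 1 atm) above the separated molecules at ωB97M-V/def2-TZVP//B3LYP-D3(BJ)/def2-SVP in the gas phase. Changing the standard state gives a barrier that comes to 27.1 kcal/mol in free energy (harmonic, 1 M) above the separated molecules at ωB97M-V/def2-TZVP//B3LYP-D3(BJ)/def2-SVP in the gas phase and a barrier that comes to 28.4 kcal/mol in free energy (low modes after Grimme, 1 M) above the separated molecules at ωB97M-V/def2-TZVP//B3LYP-D3(BJ)/def2-SVP in the gas phase.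

So far every count has started from the separated molecules. The two partners can also sit together as a complex, and the minimum at the reactant end of the path is a starting point of its own. Counted from there, the step has a barrier that comes to 20.4 kcal/mol in electronic energy above the complex of the two partners at ωB97M-V/def2-TZVP//B3LYP-D3(BJ)/def2-SVP in the gas phase. The same zero in free energy yields a barrier that comes to 23.0 kcal/mol in free energy (harmonic, 1 atm) above the complex of the two partners at ωB97M-V/def2-TZVP//B3LYP-D3(BJ)/def2-SVP in the gas phase.

How far apart do the two zeros lie? Counted from the complex of the two partners the barrier in electronic energy at B3LYP-D3(BJ)/def2-SVP in the gas phase is 7.1 kcal/mol higher than counted from the separated molecules. One caution: in a basis of this size each partner borrows the other's basis functions once the two are close, which lowers the complex and the transition state by a few kcal/mol against the separated molecules (basis-set superposition).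

Finally, where does the step lead? The path ends with a reaction energy that comes to -49.8 kcal/mol in electronic energy between the minima at the two ends of the path at ωB97M-V/def2-TZVP//B3LYP-D3(BJ)/def2-SVP in the gas phase. The path also carries a reaction energy that comes to -44.0 kcal/mol in electronic energy between the minima at the two ends of the path at B3LYP-D3(BJ)/def2-SVP in the gas phase. The two sides show a reaction energy that comes to -54.5 kcal/mol in electronic energy between the separate, relaxed molecules of the two sides at ωB97M-V/def2-TZVP//B3LYP-D3(BJ)/def2-SVP in the gas phase. The blind forecast of -42.0 kcal/mol for the reaction energy in electronic energy between the separate, relaxed molecules of the two sides at ωB97M-V/def2-TZVP//B3LYP-D3(BJ)/def2-SVP in the gas phase came out 12.5 kcal/mol too high.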